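Which moves first here, the bond that has to form or the bond that has to break? I write the step down: `CC[S@:4](=O)[O:9][CH2:7][C:1]#[C:5]c1ccc(Br)cc1>>CC[S:4](=O)(=[O:9])[C:5](c1ccc(Br)cc1)=[C:1]=[CH2:7]`. As drawn, from left to right, this step is a [2,3] rearrangement of a propargyl sulfinate to an allenyl sulfone.

I start on the left. S4 carries an ethyl group, a doubly bound oxygen and O9. O9 links S4 to the methylene carbon C7. C7 is joined to C1, C1 is triple-bonded to C5, and C5 bears the bromophenyl group. On the right, S4 is bonded to C5 and O9 is doubly bound to S4.

Now I name the changes. C5-S4 forms. C7-O9 breaks. As drawn, O9-S4 rises to a double bond and C1-C7 rises to a double bond. C5-C1 is triple on the left and double on the right. I trace the chain S4, O9, C7, C1, C5. At the transition state, these reacting atoms form a ring of five atoms.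

That leaves my questions. How long are the two key bonds at the saddle point? How far has each one come? Which way does charge move between S4 and C5? How high is the climb, and where does the step end?

I take the lengths. At the saddle point I find lengths of 1.96 Å for C5-S4 and 1.59 Å for C7-O9 at the transition state. For scale, I set beside them a C7-O9 distance of 1.43 Å at the reactant end of the path and a C5-S4 distance of 1.83 Å at the product end of the path.

Next I want progress, and for that I need bond orders. The bond orders are of Wiberg's kind, in the IAO basis and the charges are IAO charges, at B3LYP-D3(BJ)/def2-SVP. C5-S4 stands at 82% of its change in bond order at the transition state. For the breaking bond, C7-O9 stands at 24% of its change in bond order. That settles my opening question: C5-S4 is further along than C7-O9 at the transition state. The chain between them shows a bond order of 1.21 for C1-C7 at the transition state and a bond order of 1.98 for C5-C1.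

Where on the path am I? On average the two forming and breaking bonds stand at 53% of their change in bond order, and the saddle point is central. The calculation gives a synchronicity of 0.45 at the transition state.

Now the charge. S4 holds 1.22 e on S4 at the reactant end of the path and then 1.63 e on S4 at the transition state. C5 holds -0.04 e on C5 at the reactant end of the path and then -0.19 e on C5 at the transition state.

Last comes the energy. The setting, unless another is named: enthalpy, ωB97M-V/def2-TZVP//B3LYP-D3(BJ)/def2-SVP, the gas phase, with a barrier measured from the minimum at the reactant end of the path. The climb comes out as a 25.3 kcal/mol barrier in enthalpy above the minimum at the reactant end of the path at ωB97M-V/def2-TZVP//B3LYP-D3(BJ)/def2-SVP in the gas phase. The step closes with a -12.9 kcal/mol reaction energy in enthalpy between the minima at the two ends of the path at ωB97M-V/def2-TZVP//B3LYP-D3(BJ)/def2-SVP in the gas phase.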